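`C=C[N:8]=[N+:3]=[N-:1].c1ccc(C[C:4]#[CH:9])nc1>>C=C[n:8]1[n:3][n:1][cH:9][c:4]1Cc1ccccn1`

`C=C[N:8]=[N+:3]=[N-:1].FC(F)(F)C[C:4]#[CH:9]>>C=C[n:8]1[n:3][n:1][cH:9][c:4]1CC(F)(F)F`

One class holds both reactions shown: taken from left to right as drawn, either one is a 1,3-dipolar cycloaddition of an azide to an alkyne.

The 2-pyridyl member and the trifluoromethyl member share one left-hand partner, the azide `C=C[N:8]=[N+:3]=[N-:1]`, a chain of N8, N3 and N1 with an ethenyl group on N8. The other partner in each case is a terminal alkyne, with its triple bond between C4 and C9, a hydrogen on C9 and a methylene group on C4. On the right-hand side of each reaction stands a single molecule, a triazole that carries the ethenyl group on a ring nitrogen. Two bonds form, N8-C4 and N1-C9, and these are the bonds that the left-hand side lacks. As drawn, neither reaction separates any two atoms that were bonded. C4-C9, drawn triple on the left-hand side, and N8-N3 and N3-N1, drawn double there, become bonds of the ring, and the formal charges on N3 and N1 are gone. The one group that is changed is the substituent on the methylene group: 2-pyridyl in the 2-pyridyl member, trifluoromethyl in the trifluoromethyl member. On both sides it sits further off from the atoms whose bonds change: the methylene group stands between it and C4, an alkyne carbon on the left-hand side and a ring carbon on the right-hand side.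

Lower means further towards the negative; at 1.0 kcal/mol or less apart, two reaction energies are too close to call; the four numbers rest on the structures optimised at B3LYP-D3(BJ)/def2-SVP, on which the harmonic frequencies are computed at the same level; the level B3LYP-D3(BJ)/def2-SVP and the gas phase are common to the four reaction energies; both reaction energies are defined alike: the difference between the separate, relaxed molecules of the two sides, with the left-hand side subtracted; free energy is meant at 298.15 K, with each molecule as an ideal gas at 1 atm; both reactions join two molecules into one; the entropy lost with the free motion of two molecules enters only the free energy, with a plus sign.

In electronic energy the 2-pyridyl member shows a reaction energy of -73.5 kcal/mol, the trifluoromethyl member one of -72.3 kcal/mol: a difference of 1.2 kcal/mol, and the 2-pyridyl member lies lower.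

The 2-pyridyl member's reaction energy in free energy amounts to -55.0 kcal/mol, the trifluoromethyl member's to -54.1 kcal/mol, 0.9 kcal/mol from each other: no lower member is named.

The trifluoromethyl member's reaction energy less the 2-pyridyl member's equals the energy of an exchange on paper, in which the trifluoromethyl member's reaction runs forwards and the 2-pyridyl member's backwards.

The shifts from electronic energy to free energy are +18.5 kcal/mol (the 2-pyridyl member) and +18.2 kcal/mol (the trifluoromethyl member): the difference goes from +1.2 kcal/mol to +0.9 kcal/mol, a change of 0.3 kcal/mol.

For 420 pairs from 327 reactions of the class, a pair's difference changes by a median of 0.4 kcal/mol, against 18.2 kcal/mol for a reaction energy alone, both as sizes; in eight pairs out of ten the change is 0.8 kcal/mol or less; for the 264 pairs that can be ranked in electronic energy, the ranking in free energy is the same in 225, reversed in none and too close to call in 39; this pair was itself counted.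

Given a further pair from this class, take the difference in free energy to be its value in electronic energy: within 0.8 kcal/mol of that value eight times out of ten; the lower member stays the lower in 225 of 264 pairs that can be ranked; the 0.4 kcal/mol of a difference compares with 18.2 kcal/mol for a reaction energy on its own: at least double; the counts compare one setting with the other and give no verdict on the harmonic treatment.

Held against that rule, this pair's difference changes by 0.3 kcal/mol, within the rule's 0.8 kcal/mol; in electronic energy the lower reaction energy belongs to the 2-pyridyl member; in free energy the call is too close.

How often such an estimate holds was counted on some computed cases of the class; for further cases it may hold less often.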